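Reading `C[C@@H:6]1[C:4](=[O:3])[CH2:5][CH:7]=[C:8]1c1cccc([N+](=O)[O-])c1>>C/[CH:6]=[C:8](\c1cccc([N+](=O)[O-])c1)[CH:7]=[CH2:5].[C-:4]#[O+:3]`, the bonds to break are C6-C4 and C5-C4. As drawn, from left to right, this step is a cheletropic loss of carbon monoxide from a cyclic ketone to a diene.

Left side, one molecule: a five-membered ring of C4, C5, C6, C7 and C8, with the ketone at C4 and O3 as its oxygen. C5 and C6 are the two ring neighbours of C4, and C7 and C8 share the ring's double bond. C6 carries a methyl group and a hydrogen and is the stereocentre of the ring. C5 is a ring methylene, C7 carries one hydrogen, and C8 carries a phenyl ring with a nitro group in the meta position.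

Right side, two molecules: an open-chain diene and carbon monoxide. The diene's chain runs C6, C8, C7, C5, with the methyl group on C6, the nitrophenyl ring on C8 and a methylene end at C5. No two atoms are bonded on the right that were unbonded on the left. C6-C8, a ring single bond, rises to a double bond. C7-C5, also a ring single bond, rises to a double bond. C8-C7 drops to a single bond. C6 is now an alkene carbon, and the stereocentre is gone. C4 is bonded to O3 alone: C4-O3 is drawn double in the ketone and triple in carbon monoxide, with a formal negative charge on C4 and a formal positive charge on O3.

Only the level of the energy changes: the geometries are those of B3LYP-D3(BJ)/def2-SVP; electronic energies in the gas phase are used throughout; reaction energies are differences between the separate, relaxed molecules of the two sides. This step's reaction energy is 26.8 kcal/mol at B3LYP/def2-SVP and 30.3 kcal/mol at B3LYP-D3(BJ)/def2-SVP, a shift of +3.5 kcal/mol. In this class, with 454 steps counted, the shift has its median at +3.7 kcal/mol; +2.7 kcal/mol to +4.2 kcal/mol holds eight of ten; this step, one of those counted, lies inside that span. As to a further step of the class, the estimate of the reaction energy at B3LYP-D3(BJ)/def2-SVP is the value at B3LYP/def2-SVP plus 3.7 kcal/mol, allowing 1.0 kcal/mol, as far as that span reaches from the median; that margin is on the change of level alone. On this step: 26.8 kcal/mol plus 3.7 kcal/mol gives 30.5 kcal/mol; the value computed at B3LYP-D3(BJ)/def2-SVP is 30.3 kcal/mol; the difference, 0.2 kcal/mol, is inside the margin. B3LYP-D3(BJ)/def2-SVP puts this step's reaction energy too high: on the same geometries ωB97M-V/def2-TZVP gives +24.9 kcal/mol.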